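`CS[C:7](=[S:2])[O:8][c:5]1ccc(-c2ncco2)cc1>>CS[C:7]([S:2][c:5]1ccc(-c2ncco2)cc1)=[O:8]`

`CS[C:7](=[S:2])[O:8][c:5]1ccccc1>>CS[C:7]([S:2][c:5]1ccccc1)=[O:8]`

The two reactions drawn here belong to one class: read from left to right, each is a 1,3 shift of an aryl group from oxygen to sulfur in O-aryl thiono compounds.

Both the oxazol-2-yl member and the hydrogen member have the same working end: a methylthio group on C7, a double bond from C7 to S2, and a single bond from C7 to O8, with O8 tied to C5 of a benzene ring. In each reaction, C5-S2 forms and C5-O8 breaks, so the ring carbon C5 trades its oxygen for a sulfur. In the same step, O8-C7 rises to a double bond and C7-S2 drops to a single bond. The methylthio group stays on C7 from start to finish.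

The two members differ at one place on the benzene ring: the carbon opposite C5, three ring bonds away from it. The hydrogen member has a hydrogen there, which makes its ring a plain phenyl group. The oxazol-2-yl member has an oxazole ring there, a five-membered ring with one oxygen and one nitrogen, joined through the carbon that lies between those two atoms. This group stands on neither an atom that gains or loses a bond nor a neighbour of one; it is further off, across the benzene ring.

In the products, C7 is a carbonyl carbon with O8 as its oxygen, and it carries two sulfurs: that of the methylthio group and S2, which now holds the aryl ring at C5.

Both levels use one set of geometries, optimised at B3LYP-D3(BJ)/def2-SVP; the numbers compared are electronic energies in the gas phase; the two barriers have the same kind of zero: the reactant at its lowest located minimum; at 1.0 kcal/mol or less a gap counts as too close to call.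

At B3LYP-D3(BJ)/def2-SVP the calculation gives 39.5 kcal/mol for the oxazol-2-yl member and 40.4 kcal/mol for the hydrogen member: 0.9 kcal/mol apart, and so too close to call.

For the oxazol-2-yl member the barrier at ωB97M-V/def2-TZVP is 40.7 kcal/mol, for the hydrogen member it is 41.9 kcal/mol: the oxazol-2-yl member has the lower barrier, by 1.2 kcal/mol.

The change from B3LYP-D3(BJ)/def2-SVP to ωB97M-V/def2-TZVP moves the oxazol-2-yl member's barrier by +1.2 kcal/mol and the hydrogen member's by +1.5 kcal/mol; taken as the hydrogen member's barrier less the oxazol-2-yl member's, the gap is +0.9 kcal/mol at B3LYP-D3(BJ)/def2-SVP and +1.2 kcal/mol at ωB97M-V/def2-TZVP, a move of 0.3 kcal/mol.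

For the 160 pairs counted in this class, which 145 reactions make up, the sizes of the moves have these medians: 1.7 kcal/mol for a barrier, 0.2 kcal/mol for a gap; for eight of ten gaps the move is 0.4 kcal/mol or less; the order that is called at B3LYP-D3(BJ)/def2-SVP, in 41 pairs, stands at ωB97M-V/def2-TZVP in 33, is turned round in none and is too close to call in 8; this pair is among those counted.

If a further pair of this class is in question, take the gap at B3LYP-D3(BJ)/def2-SVP as the estimate of the gap at ωB97M-V/def2-TZVP, usually to within 0.4 kcal/mol; a single barrier is another matter: its median move, 1.7 kcal/mol, is at least twice the gap's, 0.2 kcal/mol; how true either level is lies outside these numbers.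

Worked on this pair: a move of 0.3 kcal/mol, within the allowance of 0.4 kcal/mol; too close to call at B3LYP-D3(BJ)/def2-SVP, the pair's order is called at ωB97M-V/def2-TZVP: the oxazol-2-yl member has the lower barrier.

How often such an estimate holds was counted on some computed cases of the class; for further cases it may hold less often.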